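`C[C:1]#[N+:8][CH2-:4].C[C:6]#[C:5]c1ccccc1Cl>>C[C:1]1=[N:8][CH2:4][C:5](c2ccccc2Cl)=[C:6]1C`

`[CH:1]#[N+:8][CH2-:4].C[C:6]#[C:5]c1ccccc1Cl>>C[C:6]1=[C:5](c2ccccc2Cl)[CH2:4][N:8]=[CH:1]1`

Each of the two reactions drawn here, read from left to right, is a 1,3-dipolar cycloaddition of a nitrile ylide to an alkyne.

The methyl member and the hydrogen member differ at one position: C1 of the ylide carries a methyl group in the methyl member and a hydrogen atom in the hydrogen member. Every other atom of the drawings is common to both. In each ylide, C1 is drawn with a triple bond to the positively charged N8, and N8 is bonded to C4, a methylene carbon bearing the negative charge. The alkyne is the same molecule in both members: its triple bond joins C5, which bears a phenyl ring with chlorine on the ring carbon next to the point of attachment, to C6, which bears a methyl group. Two bonds form, C1-C6 and C4-C5, and none breaks as drawn. C6-C5 drops to a double bond. The changed group stands directly on an atom that gains a bond, at one end of the ylide.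

Each product is a five-membered ring holding one nitrogen. The ring has a carbon-nitrogen double bond at C1, a methylene carbon at C4, and a carbon-carbon double bond between C5 and C6, with the chlorophenyl ring on C5 and the methyl group on C6.

The numbers compared are barriers at B3LYP-D3(BJ)/def2-SVP in the gas phase; the geometries come from B3LYP-D3(BJ)/def2-SVP for both kinds of energy, the harmonic frequencies from the same level; a barrier means, for both members, the height above the separated molecules; gaps of 1.0 kcal/mol or less are left uncalled; a free energy here means 298.15 K and an ideal gas at 1 atm for every molecule; from two separated molecules a barrier in free energy also counts the free motion that is lost when the two move as one at the saddle point, which the electronic energy leaves out.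

In electronic energy, the methyl member has a barrier of 4.4 kcal/mol and the hydrogen member one of 6.0 kcal/mol: the methyl member has the lower one, by 1.6 kcal/mol.

In free energy the calculation gives 17.8 kcal/mol for the methyl member and 19.7 kcal/mol for the hydrogen member; the methyl member's is the lower by 1.9 kcal/mol.

The methyl member's barrier moves by +13.4 kcal/mol from electronic energy to free energy, the hydrogen member's by +13.7 kcal/mol; the gap, the hydrogen member's barrier less the methyl member's, goes from +1.6 kcal/mol to +1.9 kcal/mol: a move of 0.3 kcal/mol.

Taking the counted pairs of the class together, 136 pairs of 153 reactions, a barrier's move has a median size of 12.6 kcal/mol, a gap's move one of 0.5 kcal/mol, and eight of ten gaps move by no more than 1.1 kcal/mol; among the 99 pairs with a called gap in electronic energy the order is the same in free energy for 86, the other way round for 1 and too close to call for 12; this pair is one of those counted.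

With a further pair of the class in view, take the gap in electronic energy as the estimate of the gap in free energy, usually to within 1.1 kcal/mol; against a gap's 0.5 kcal/mol, a barrier's own median move is 12.6 kcal/mol: twice as much or more; these numbers leave aside how near the harmonic treatment comes to the truth.

This pair's gap moves by 0.3 kcal/mol, within the 1.1 kcal/mol that eight of ten keep; the order of the two holds, with the methyl member the lower in electronic energy as in free energy.

How often such an estimate holds was counted on some computed cases of the class; for further cases it may hold less often.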